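`C/[N:9]=[N+:4](\C)[N-:5]C(=O)C(F)(F)F.CO/[CH:8]=[CH:7]/C`

The ring of atoms in which the bonds change holds five atoms at the saddle point of the endo transition state, with methyl as the reference group on the alkene: N9, N4 and N5 of one molecule, C8 and C7 of the other, in the reaction `C/[N:9]=[N+:4](\C)[N-:5]C(=O)C(F)(F)F.CO/[CH:8]=[CH:7]/C>>CO[C@@H:8]1[N:9](C)[N:4](C)[N:5](C(=O)C(F)(F)F)[C@H:7]1C`. As drawn, from left to right, this step is a 1,3-dipolar cycloaddition of an azimine to an alkene. The azimine `C/[N:9]=[N+:4](\C)[N-:5]C(=O)C(F)(F)F` is an open chain of three nitrogen atoms. N9 carries a methyl group and is joined by a double bond to N4, which carries a further methyl group and a formal positive charge. N5 is joined to N4 by a single bond, carries a formal negative charge and bears a trifluoroacetyl group through its carbonyl carbon. The alkene `CO/[CH:8]=[CH:7]/C` has the double bond C8-C7, drawn trans: C8 bears a methoxy group through oxygen and one hydrogen, C7 a methyl group and one hydrogen. Two bonds form. N9-C8 closes between the methylated end of the chain and the carbon with the methoxy group, and N5-C7 closes between the acylated end and the carbon with the methyl group. N9-N4 drops to a single bond, and C8-C7 drops to a single bond. In the product `CO[C@H:8]1[C@H:7](C)[N:5](C(=O)C(F)(F)F)[N:4](C)[N:9]1C`, the new ring consists of three nitrogen atoms and two carbon atoms, the formal charges are gone, N4 has three single bonds, and C8 and C7 are drawn as stereocentres, each with one hydrogen. Both barriers count from the separated molecules, at B3LYP-D3(BJ)/def2-SVP, with geometries and harmonic frequencies of that level, as ideal gases at 298.15 K and 1 atm each; in this class two molecules meet at the saddle point. A Gibbs free energy of activation adds to the electronic barrier the changes in zero-point energy, thermal enthalpy and, times minus the temperature, entropy. This step's barrier goes from 4.7 kcal/mol in electronic energy to 20.0 kcal/mol in free energy: by +15.3 kcal/mol. At the saddle point the two partners travel and tumble as one body; the free motion that is lost shows in the entropy term, +14.8 kcal/mol by itself. 198 steps of the class are counted: their median correction is +15.4 kcal/mol, and four of five run from +14.1 kcal/mol to +16.4 kcal/mol; this step's correction lies inside that range. With 15.4 kcal/mol added, the electronic barrier met the barrier in free energy within 1.3 kcal/mol in at least four of five counted steps; the same serves for a further step of the class. This step's own sum, 20.1 kcal/mol, misses the computed 20.0 kcal/mol by 0.1 kcal/mol: inside the margin.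

How often such an estimate holds was counted on some computed cases of the class; for further cases it may hold less often.

On the same geometries the more reliable ωB97M-V/def2-TZVP gives this step an electronic barrier of 13.4 kcal/mol.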